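Start with the groups around the reacting atoms in `[H]/N=C(N)/[C:9](C)=[C:5](\[NH2:2])[CH3:1]`. C9 and C5 are joined by a double bond. C5 carries the amino nitrogen N2 and the methyl carbon C1. C9 carries a methyl group of its own and the amidine carbon, the one with an imine nitrogen and a second amino group. In the product `[H]/N=C(\N)[C:9](C)([C-:5]=[NH2+:2])[CH3:1]` the methyl carbon C1 sits on C9, which now holds two methyl groups beside the amidine carbon and has four single bonds. C5 is left with two neighbours only, C9 and N2, and is drawn with a negative formal charge next to a positively charged N2.

So the step is a methyl shift between neighbouring carbons. C1-C5 breaks and C1-C9 forms. C9-C5 drops to a single bond, and C5-N2 rises to a double bond. At the saddle point the three carbons C1, C5 and C9 form a ring, with the migrating methyl carbon bridging the other two; C5-N2 lies outside that ring.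

What does it cost to move a methyl group this way, and to end at a product drawn with separated charges? And how does the number depend on the level chosen for the energy? For what comes next, energies are given in electronic energy at B3LYP-D3(BJ)/def2-SVP in the gas phase, unless something else is named, and a barrier is counted from the minimum at the reactant end of the path. The saddle point and both minima were optimised at that level, and the other levels are single points on those structures.

The geometry's own level yields an 85.3 kcal/mol barrier in electronic energy above the minimum at the reactant end of the path at B3LYP-D3(BJ)/def2-SVP in the gas phase. For the product end of the same path it gives a 41.8 kcal/mol reaction energy in electronic energy between the minima at the two ends of the path at B3LYP-D3(BJ)/def2-SVP in the gas phase.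

Next, the same recipe minus its dispersion term. Here the methyl shift has an 85.7 kcal/mol barrier in electronic energy above the minimum at the reactant end of the path at B3LYP/def2-SVP//B3LYP-D3(BJ)/def2-SVP in the gas phase. Set against the starting value, going from B3LYP-D3(BJ)/def2-SVP to B3LYP/def2-SVP//B3LYP-D3(BJ)/def2-SVP, in electronic energy in the gas phase, moves the barrier, counted from the minimum at the reactant end of the path, by 0.4 kcal/mol, which counts as about the same. The two minima are separated by a 42.8 kcal/mol reaction energy in electronic energy between the minima at the two ends of the path at B3LYP/def2-SVP//B3LYP-D3(BJ)/def2-SVP in the gas phase.

The remaining level has another name and another basis set. Its result for the methyl shift is an 82.8 kcal/mol barrier in electronic energy above the minimum at the reactant end of the path at ωB97M-V/def2-TZVP//B3LYP-D3(BJ)/def2-SVP in the gas phase. The two ends of the path are separated by a 37.1 kcal/mol reaction energy in electronic energy between the minima at the two ends of the path at ωB97M-V/def2-TZVP//B3LYP-D3(BJ)/def2-SVP in the gas phase. As for the barrier's shift, going from B3LYP-D3(BJ)/def2-SVP to ωB97M-V/def2-TZVP//B3LYP-D3(BJ)/def2-SVP, in electronic energy in the gas phase, lowers the barrier, counted from the minimum at the reactant end of the path, by 2.5 kcal/mol.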